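`O=[S@:4]1[O:7][CH2:2][CH:6]=[CH:5][C@@H:1]1c1ccc(Br)cc1`

On the left of this reaction a para-bromophenyl ring sits on C1, S4 carries an oxygen outside the ring, and C2 is a methylene next to O7: `O=[S@:4]1[O:7][CH2:2][CH:6]=[CH:5][C@@H:1]1c1ccc(Br)cc1>>O=[S:4]=[O:7].Brc1ccc(/[CH:1]=[CH:5]\[CH:6]=[CH2:2])cc1`. The step drawn here, read from left to right, is a retro-hetero-Diels-Alder loss of sulfur dioxide from a sultine to a diene.

The reactant is a six-membered ring of S4, O7, C2, C6, C5 and C1, read round in that order. Sulfur sits in the ring with O7 and C1 as its two ring neighbours, and the outer oxygen stays on it through the step. C1 holds the aryl group, one hydrogen, S4 and C5, and it is a stereocentre, as is S4. C5 and C6 each bear one hydrogen, and C5-C6 is the one carbon-carbon double bond of the ring. C2 has two hydrogens and joins C6 to O7. The bromine stands para to C1 on the aryl ring, outside the reacting atoms.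

Two bonds break: C1-S4 and C2-O7. In the ring, these two stand on either side of O7-S4. At the saddle point the reacting atoms form a ring of six atoms, and the shape is endo. C1-C5 rises to a double bond, C6-C2 rises to a double bond, and C5-C6 drops to a single bond. O7-S4 rises to a double bond, and S4 leaves with both its oxygens as sulfur dioxide, `O=S=O`. The other product is the open-chain diene `[CH2:2]=[CH:6]/[CH:5]=[CH:1]\c1ccc(Br)cc1`: C1 now bears the aryl group and one hydrogen, C2 is a terminal methylene, and the C1-C5 double bond is drawn with the aryl ring and C6 cis.

The geometries come from B3LYP-D3(BJ)/def2-SVP; the barriers, electronic energies in the gas phase, count from the reactant at its lowest located minimum. +0.2 kcal/mol: by so much this step's barrier moves from M06-2X/def2-TZVP, 28.5 kcal/mol, to ωB97M-V/def2-TZVP, 28.7 kcal/mol. For that change the class's median is -0.1 kcal/mol over 82 steps computed alike; eight of ten lie between -0.9 kcal/mol and +0.4 kcal/mol; this step lies inside that span. The class's median move, -0.1 kcal/mol, is small: what counts on a next step of this class computed alike is the allowance: the barrier at M06-2X/def2-TZVP with the median added came within 0.8 kcal/mol of the barrier at ωB97M-V/def2-TZVP in eight of ten or more of these steps. For this step the sum is 28.4 kcal/mol and the barrier at ωB97M-V/def2-TZVP 28.7 kcal/mol: 0.3 kcal/mol apart, within the allowance; without the median added the miss is 0.2 kcal/mol; this step is one of the 82 steps counted.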